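Student: In `[H]/N=C(/C)N[C:1](=O)/[NH+:7]=[C-:6]/C>>[H]/N=C(/C)N[C:1](=O)/[C:6](C)=[N:7]/[H]`, how does the carbonyl carbon get from the nitrogen over to the carbon next door?

Tutor: Let us begin with what the drawing shows. In the reactant `[H]/N=C(/C)N[C:1](=O)/[NH+:7]=[C-:6]/C`, C1 is a carbonyl carbon. It carries its oxygen, on one side the nitrogen of an amidine unit with a methyl group, and on the other side N7. N7 bears a hydrogen and a formal positive charge, and it is drawn with a double bond to C6. C6 bears a methyl group and a formal negative charge, and it has only these two neighbours. In the product `[H]/N=C(/C)N[C:1](=O)/[C:6](C)=[N:7]/[H]`, the carbonyl carbon is attached to C6, the formal charges are gone, and N7 keeps its hydrogen and its drawn double bond to C6.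

So the whole acyl group moves by one position. C1-C6 forms. C1-N7 breaks. C6 and N7 stay joined throughout, so the three reacting atoms C1, C6 and N7 make up a ring of three at the transition state. The amidine part is drawn identically on both sides.

That leaves several things open. Where do the atoms stand at the start of the stretch in which the bonds change, and what is the energy there? How high is the barrier? Does the acyl group let go of nitrogen while it takes hold of carbon, or does one of these events precede the other?

Two conventions are needed for the walk along the path. For the electronic bookkeeping, charges are IAO charges and bond orders are Wiberg bond orders in the IAO basis. For the energies, energies are given in electronic energy at B3LYP-D3(BJ)/def2-SVP in the gas phase, unless something else is named, and a barrier is counted from the minimum at the reactant end of the path.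

Look now at the distance from the carbonyl carbon to the methyl-bearing carbon and at its link to nitrogen, near the reactant end. The calculation finds that 3% into the stretch of the path in which the bonds change, the electronic energy at B3LYP-D3(BJ)/def2-SVP in the gas phase stands at 12.9 kcal/mol above the minimum at the reactant end of the path; C1-C6 is 2.21 Å long (bond order 0.06), C1-N7 is 1.44 Å long (0.92).

The next thing to ask about is the top of the path. For the migration the calculation gives a barrier of 31.1 kcal/mol in electronic energy above the minimum at the reactant end of the path at B3LYP-D3(BJ)/def2-SVP in the gas phase. A single-point energy on the same geometries gives a barrier of 31.4 kcal/mol in electronic energy above the minimum at the reactant end of the path at ωB97M-V/def2-TZVP//B3LYP-D3(BJ)/def2-SVP in the gas phase.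

Beyond the top, look again at the same two contacts of the carbonyl carbon, this time on the product side. The calculation finds that 75% into the stretch of the path in which the bonds change, the electronic energy at B3LYP-D3(BJ)/def2-SVP in the gas phase stands at 21.9 kcal/mol above the minimum at the reactant end of the path; C1-C6 is 1.58 Å long (bond order 0.82), C1-N7 is 1.72 Å long (0.38).

Your question about the sequence remains. The bond orders followed over the whole path settle it: along the path C1-C6 changes before C1-N7.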